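Which bonds have to be made and broken, between which labelled atoms, in the step `C/[N:6]=[N+:1](\C)[N-:3]C(=O)C(F)(F)F.COC(=O)O[CH:8]=[CH2:9]>>COC(=O)O[C@@H:8]1[N:6](C)[N:1](C)[N:3](C(=O)C(F)(F)F)[CH2:9]1`? As drawn, from left to right, this step is a 1,3-dipolar cycloaddition of an azimine to an alkene. N6-C8 and N3-C9 are the two bonds to be made, each running from an end nitrogen of the azimine to a carbon of the alkene. N6-N1 drops to a single bond. C8-C9 drops to a single bond. No atom leaves either partner.

The azimine `C/[N:6]=[N+:1](\C)[N-:3]C(=O)C(F)(F)F` is an open chain of three nitrogens, N6, N1 and N3, with a double bond from N6 to N1 and a single bond from N1 to N3. It carries a formal plus charge on N1 and a formal minus charge on N3. N6 and N1 each bear a methyl group, and N3 bears a trifluoroacetyl group, attached through its carbonyl carbon. In the alkene `[CH2:9]=[CH:8]OC(=O)OC`, C8 bears one hydrogen and the oxygen of the methoxycarbonyloxy group, and C9 is a methylene end. The new bonds join N6 to the oxygen-bearing carbon C8 and N3 to the methylene end C9.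

The product `COC(=O)O[C@H:8]1[CH2:9][N:3](C(=O)C(F)(F)F)[N:1](C)[N:6]1C` is a saturated ring of five atoms, three nitrogens and two carbons. Both formal charges of the azimine are gone on this side, and N1 stands with three single bonds. C8 now has four different neighbours, namely N6, C9, the carbonate oxygen and a hydrogen, and it is drawn as a stereocentre of one configuration.

Electronic energies in the gas phase are used throughout; a reaction energy is the difference between the separate, relaxed molecules of the two sides; the geometries come from B3LYP-D3(BJ)/def2-SVP and stay the same at both levels. From B3LYP/def2-SVP to B3LYP-D3(BJ)/def2-SVP this step's reaction energy goes from -43.8 kcal/mol to -52.9 kcal/mol: a shift of -9.1 kcal/mol. Within the class, over 232 counted steps, shifts run from -10.9 kcal/mol to -7.8 kcal/mol in eight cases of ten, with a median of -9.4 kcal/mol; this step, one of those counted, lies inside that span. As to a further step of the class, take 9.4 kcal/mol off its reaction energy at B3LYP/def2-SVP to estimate the one at B3LYP-D3(BJ)/def2-SVP, usually to within 1.6 kcal/mol (how far that span reaches from its median); the margin is on the shift between the two levels alone, not on how accurate either level is. This step by the rule: -43.8 kcal/mol less 9.4 kcal/mol comes to -53.2 kcal/mol, where B3LYP-D3(BJ)/def2-SVP gives -52.9 kcal/mol, 0.3 kcal/mol away, inside the margin.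

How often such an estimate holds was counted on some computed cases of the class; for further cases it may hold less often.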